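`C=[CH:7][N:1]([N:2]=[NH2+])[CH2-:4]`

Look at the bonds that change. N2-C7 forms, C7-N1 breaks, and C4-N1 rises to a double bond. Here is the whole step with its labels: `C=[CH:7][N:1]([N:2]=[NH2+])[CH2-:4]>>C=[CH:7][N:2](N)[N:1]=[CH2:4]`.

What sits on these atoms? In the reactant N1 holds three neighbours: the vinyl carbon C7, the methylene carbon C4 with its formal negative charge, and N2. N2 in turn is drawn with a double bond to a terminal nitrogen that bears the formal positive charge. In the product the vinyl group stands on N2, the terminal nitrogen is a plain amino group, and the formal charges are gone. So the vinyl group changes hands between two nitrogens that are bonded to each other, and the reacting atoms N1, N2 and C7 make a ring of three atoms at the saddle point.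

That gives you the questions. How close is C7 to each nitrogen at the saddle point? How much bonding does it keep to one and have to the other? Does the picture there look like the reactant or like the product?

Take the distances to begin with. In the calculation, C7-N1 at the transition state, 1.63 Å, is shorter than N2-C7, 1.76 Å. For the bonding you need a convention: charges are IAO charges and bond orders are Wiberg bond orders in the IAO basis, at B3LYP-D3(BJ)/def2-SVP on the data set's geometries. With that, the calculation finds a bond order of 0.49 for N2-C7 at the transition state and a bond order of 0.64 for C7-N1. What about the methylene side? There it gives a bond order of 1.53 for C4-N1. On how far each has come: N2-C7 stands at 44% of its change in bond order, and C7-N1 stands at 37% of its change in bond order. As a verdict on where the saddle point stands, the transition state is central.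

Does C7 carry charge while it sits between the two nitrogens? The calculation puts 0.03 e on C7 at the transition state, with 0.00 e on N1 and -0.10 e on N2.

Now you can ask about energy. A word on bookkeeping: energies are given in electronic energy at B3LYP-D3/TZVP in the gas phase, unless something else is named, and a barrier is counted from the reactant as the data set optimised it on its own. The energies are the RGD1 data set's own, at B3LYP-D3/TZVP; the set assigned the saddle point to this reaction with a trained classifier and reports no path followed from it at a DFT level; bond orders and charges are ours, at B3LYP-D3(BJ)/def2-SVP on the data set's geometries. How high is the climb? The calculation gives a barrier of 42.2 kcal/mol in electronic energy at B3LYP-D3/TZVP in the gas phase (above the reactant as the data set optimised it on its own). How do the two sides compare? It gives a reaction energy of -21.6 kcal/mol in electronic energy at B3LYP-D3/TZVP in the gas phase (between the molecules of the two sides, each as the data set optimised it on its own). And the way back? For that the calculation gives a reverse barrier of 63.9 kcal/mol in electronic energy at B3LYP-D3/TZVP in the gas phase (above the product as the data set optimised it on its own).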